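Look first at what sits on the reacting atoms. In `C=C/[CH:5]=[N+:8](/C)[O-:2]`, C5 carries a vinyl group and one hydrogen and is double-bonded to N8. N8 carries a methyl group and O2, with a formal plus charge on N8 and a formal minus charge on O2. In `O=C/[CH:6]=[CH:7]/C(F)(F)F`, the double bond C7-C6 has a formyl group on C6 and a trifluoromethyl group on C7. Now you put the two side by side and draw the outcome: `C=C/[CH:5]=[N+:8](/C)[O-:2].O=C/[CH:6]=[CH:7]/C(F)(F)F>>C=C[C@@H:5]1[N:8](C)[O:2][C@@H:6](C=O)[C@@H:7]1C(F)(F)F`.

As drawn, from left to right, this step is a 1,3-dipolar cycloaddition of a nitrone to an alkene.

Read the drawing atom by atom. C5-C7 forms, so the carbon with the vinyl group joins the carbon with the trifluoromethyl group. O2-C6 forms, so the oxygen joins the carbon with the formyl group. C5-N8 drops to a single bond, and C7-C6 drops to a single bond as well. Go round the new ring and you pass C5, N8, O2, C6 and C7, then back to C5: a ring of five atoms, with the formal charges of N8 and O2 gone from the drawing. The vinyl, formyl and trifluoromethyl groups all stay on their carbons, and the methyl group stays on N8.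

The transition state in this calculation is endo, with the formyl group as the reference group, and that group is s-cis.

A word on conventions: here the level is B3LYP-D3(BJ)/def2-SVP in the gas phase, energies are told in electronic energy and a barrier is measured from the complex of the two partners, save where something else is named. Also, by bond order is meant the Wiberg bond order in the IAO basis.

Now you can walk along the path. Where do C5-C7 and O2-C6 stand at the midpoint of the stretch? The point at 50% of the stretch of the path in which the bonds change has an electronic energy at B3LYP-D3(BJ)/def2-SVP in the gas phase of 16.4 kcal/mol above the complex of the two partners, with 2.10 Å for C5-C7 (bond order 0.43), 2.12 Å for O2-C6 (0.32).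

Where does the transition state lie? The transition state comes at 54% of the stretch of the path in which the bonds change.

How far have the two forming bonds come there? The two forming bonds have made 44% of their change in bond order at the transition state, on average: by that measure (under 40% early, over 60% late) it is central; where it lies on the way, in per cent of the stretch, is another measure.

How high is the climb? The calculation gives a 16.6 kcal/mol barrier in electronic energy above the complex of the two partners at B3LYP-D3(BJ)/def2-SVP in the gas phase. Right beside it stands a 19.0 kcal/mol barrier in electronic energy above the complex of the two partners at ωB97M-V/def2-TZVP//B3LYP-D3(BJ)/def2-SVP in the gas phase.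

The path runs in one stage.

Now turn to C5-C7 and O2-C6 once more. The point at 74% of the stretch of the path in which the bonds change has an electronic energy at B3LYP-D3(BJ)/def2-SVP in the gas phase of 10.7 kcal/mol above the complex of the two partners, with 1.74 Å for C5-C7 (bond order 0.79), 1.91 Å for O2-C6 (0.57).

At 74% of that stretch the path is not yet at its end: the energy there lies 19.1 kcal/mol above the minimum at the product end of the path. The step has a reaction energy that comes to -8.4 kcal/mol in electronic energy between the minima at the two ends of the path at B3LYP-D3(BJ)/def2-SVP in the gas phase. On the same geometries the more reliable ωB97M-V/def2-TZVP gives this step a reaction energy of -18.3 kcal/mol.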